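`[CH:9]#[N+:7][O-:4].CC[CH:1]=[S:8]`

Ring to keep in view: five atoms, C9, N7, O4, C1 and S8, in `[CH:9]#[N+:7][O-:4].CC[CH:1]=[S:8]>>CC[C@@H:1]1[O:4][N:7]=[CH:9][S:8]1`. Two molecules supply them. The first is fulminic acid, a chain of three non-hydrogen atoms: C9 carries one hydrogen and a triple bond to N7, N7 has the formal positive charge, and O4, singly bonded to N7, has the formal negative charge. The second is propanethial: C1 is double-bonded to S8 and carries one hydrogen and an ethyl group. That ethyl group is the one carbon substituent next to the reacting atoms. The two molecules join at both ends: C9-S8 forms, and O4-C1 forms. Meanwhile C9-N7 drops to a double bond, and S8-C1 drops to a single bond. What comes out is a neutral ring with the formal charges gone: C9 now bears S8, and C1, with O4 and S8 both on it, is a stereocentre, drawn as one configuration.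

34 reactions that we have computed ourselves make up a card (a summary in numbers, counted over reactions of one class) of this reaction's class: each is, as drawn, a 1,3-dipolar cycloaddition of a nitrile oxide to a thiocarbonyl group; without exception they pair a nitrile oxide with thioformaldehyde, a thioaldehyde whose thioformyl group stands on a saturated carbon or an aromatic ring, or a thioketone; they have 5 to 10 non-hydrogen atoms in all. Energies are electronic energies at ωB97M-V/def2-TZVP//B3LYP-D3(BJ)/def2-SVP in the gas phase; a barrier counts from the separated molecules. From 0.9 kcal/mol to 5.2 kcal/mol run the middle eight tenths of the card's barriers; the median of all is 2.5 kcal/mol. As an estimate for a member left out, the median of the others has a mean absolute error of 1.2 kcal/mol; for 79% of the members it lies within two kcal/mol. Estimated from the other members alone, this reaction's barrier is 2.5 kcal/mol. This reaction's own calculation finds a barrier of 4.9 kcal/mol. Against the card's middle eight tenths this barrier lies inside the span. 2.4 kcal/mol too low: so the estimate came out, a miss larger than the card's mean error of 1.2 kcal/mol. At the saddle point, eight of ten of the card's reactions show C9-S8 at 2.45 Å to 2.55 Å; estimate 2.49 Å, calculation 2.45 Å; eight of ten of the card's reactions show O4-C1 at 2.28 Å to 2.46 Å; estimate 2.36 Å, calculation 2.39 Å.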